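In `CC(=O)[C:3](C)=[N+:5]=[N-:1].CC(C)[C:9]#[C:2]C>>CC(=O)[C@@:3]1(C)[N:5]=[N:1][C:9](C(C)C)=[C:2]1C`, the reacting carbon C3 of the diazo compound bears a methyl group and an acetyl group, and it is bonded to N5, which is in turn bonded to the terminal N1. On the alkyne, C9 bears an isopropyl group and C2 bears a methyl group. The step drawn here, read from left to right, is a 1,3-dipolar cycloaddition of a diazo compound to an alkyne. As drawn, C3-C2 forms and N1-C9 forms, so C3, N5, N1, C9 and C2 make up a five-membered ring in the product. C3-N5, drawn double in the diazo compound, drops to a single bond. C2-C9, drawn triple in the alkyne, is drawn double in the product. The isopropyl group ends up on the ring carbon bonded to N1, the methyl group of the alkyne on the ring carbon bonded to C3, and C3 keeps both of its groups.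

The saddle point and the minima on both sides were optimised at B3LYP-D3(BJ)/def2-SVP. At that saddle point the reacting atoms form a ring of five atoms, and the carbonyl group on C3 is s-trans. Each other level discussed here is a single point on those same structures. Three questions are open. How high is the barrier at the level that supplied the structures? What does each other level do to that number? And what becomes of the reaction energy? The setting, unless another is named: electronic energy, B3LYP-D3(BJ)/def2-SVP, the gas phase, with a barrier measured from the separated molecules.

Three levels stand beside the geometry's own. The first carries the same functional and basis set in its name and lacks the final suffix. Set against B3LYP-D3(BJ)/def2-SVP, B3LYP/def2-SVP//B3LYP-D3(BJ)/def2-SVP raises the barrier, counted from the separated molecules, by 10.3 kcal/mol; both barriers are in electronic energy in the gas phase. The second name keeps the basis set and carries another functional. Set against B3LYP-D3(BJ)/def2-SVP, ωB97X-D/def2-SVP//B3LYP-D3(BJ)/def2-SVP raises the barrier, counted from the separated molecules, by 3.4 kcal/mol; both barriers are in electronic energy in the gas phase. The third name differs in both of its parts. Set against B3LYP-D3(BJ)/def2-SVP, M06-2X/6-31G(d)//B3LYP-D3(BJ)/def2-SVP raises the barrier, counted from the separated molecules, by 2.1 kcal/mol; both barriers are in electronic energy in the gas phase.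

Now the barriers themselves, in the same order. The calculation begins from a 13.9 kcal/mol barrier above the separated molecules, in electronic energy at B3LYP-D3(BJ)/def2-SVP in the gas phase. The first single point gives a 24.2 kcal/mol barrier above the separated molecules, in electronic energy at B3LYP/def2-SVP//B3LYP-D3(BJ)/def2-SVP in the gas phase. The second amounts to a 17.3 kcal/mol barrier above the separated molecules, in electronic energy at ωB97X-D/def2-SVP//B3LYP-D3(BJ)/def2-SVP in the gas phase. The third yields a 16.0 kcal/mol barrier above the separated molecules, in electronic energy at M06-2X/6-31G(d)//B3LYP-D3(BJ)/def2-SVP in the gas phase.

The reaction energies remain, taken level by level in that order. The geometry's own level has a -47.3 kcal/mol reaction energy between the separate, relaxed molecules of the two sides, in electronic energy at B3LYP-D3(BJ)/def2-SVP in the gas phase. Beside it stands a -37.1 kcal/mol reaction energy between the separate, relaxed molecules of the two sides, in electronic energy at B3LYP/def2-SVP//B3LYP-D3(BJ)/def2-SVP in the gas phase. The next entry is a -54.2 kcal/mol reaction energy between the separate, relaxed molecules of the two sides, in electronic energy at ωB97X-D/def2-SVP//B3LYP-D3(BJ)/def2-SVP in the gas phase. The last single point has a -52.6 kcal/mol reaction energy between the separate, relaxed molecules of the two sides, in electronic energy at M06-2X/6-31G(d)//B3LYP-D3(BJ)/def2-SVP in the gas phase.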